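Going by `[H]/[N:3]=[C:6]([O-:2])\[CH:8]=[NH+:9]/[CH2:5]C>>[H]/[N:3]=[C:6]([O:2][CH2:5]C)\[CH:8]=[N:9]\[H]`, this is one molecule, neutral overall: C6 carries the negatively charged oxygen O2 and the doubly bonded nitrogen N3 with its hydrogen, and the neighbouring carbon C8 bears one hydrogen and a double bond to N9, which holds the positive charge, a hydrogen and an ethyl group attached through its methylene carbon C5. Sorted by what happens to the bonds, this step stands with steps that start from one molecule, from a public data set, recomputed alike, in which likewise a carbon-oxygen bond forms and a carbon-nitrogen bond breaks. For the class it counts which bonds change and which of them share an atom, nothing else in the molecule; no member has more than 10 non-hydrogen atoms.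

Start with the charges as drawn. O2 is the negative site and N9 the positive site, and they sit three bonds apart, along the chain from O2 through C6 and C8 to N9. C5 lies one bond off the end of that chain, on N9, and it bears two hydrogens and a methyl group. The step is an ethyl transfer within the one molecule, from nitrogen to oxygen: C5-N9 breaks, and C5-O2 is the new bond. O2 now bears the ethyl group and is uncharged, linking C6 to C5; N9 is uncharged too, bearing one hydrogen alongside its double bond to C8.

Geometries from B3LYP-D3(BJ)/def2-SVP; on them electronic energies in the gas phase, barriers from the minimum at the reactant end of the path. This step's barrier is 44.9 kcal/mol at B3LYP/def2-SVP and 45.0 kcal/mol at B3LYP-D3(BJ)/def2-SVP: it moves by +0.1 kcal/mol. Of its class 145 steps are computed alike: for them that move has a median of +0.8 kcal/mol, and eight of ten lie between +0.2 kcal/mol and +1.2 kcal/mol: this step lies under the lower end of that span. The barrier at B3LYP-D3(BJ)/def2-SVP of a next step computed alike is estimated by its barrier at B3LYP/def2-SVP with the class's median added, give or take 0.6 kcal/mol: in the class itself that held for eight of ten or more of the steps. If nothing is added, this step's barrier at B3LYP/def2-SVP is 0.1 kcal/mol off the one at B3LYP-D3(BJ)/def2-SVP; the sum with the median, 45.7 kcal/mol, is 0.7 kcal/mol off, outside the allowance; for this one step adding the median widens the miss. This step is itself among the 145 steps counted.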